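Hydrogen member: `C[C:2]1(C)[CH:5]=[CH:7][CH:3]=[CH:6][S:4]1>>C[C:2](C)=[CH:5]/[CH:7]=[CH:3]\[CH:6]=[S:4]`. Difluoromethyl member: `C[C:2]1(C)[S:4][CH:6]=[CH:3][CH:7]=[C:5]1C(F)F>>C[C:2](C)=[C:5](C(F)F)/[CH:7]=[CH:3]\[CH:6]=[S:4]`. Each of the two reactions drawn here, read from left to right, is a six-electron ring opening of a 2H-thiopyran, in which the bond from sulfur to the saturated ring carbon breaks, to an open-chain thiocarbonyl compound with a cis middle double bond.

Same in both: each reactant is a six-membered ring of one sulfur and five carbons, with two ring double bonds. The labels run round the ring as S4, C2, C5, C7, C3, C6, and back to S4. C2 is the saturated carbon and carries two methyl groups in both members. The one bond that breaks is S4-C2, and no new bond forms between atoms that start apart. The rest is a reshuffling along the chain: C2-C5 rises to a double bond, C5-C7 drops to a single bond, C7-C3 rises to a double bond, C3-C6 drops to a single bond, and S4-C6 rises to a double bond.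

Now the one difference. The hydrogen member has a hydrogen on C5; the difluoromethyl member has a difluoromethyl group in its place. C5 keeps its three neighbours, and it is bonded directly to C2, the carbon that parts from S4. The changed group therefore stands next to an atom that loses a bond. Each product is an open chain: S4 double-bonded to C6 at one end, and C2 with its two methyl groups double-bonded to C5 at the other. C5 still carries its hydrogen or difluoromethyl group there.

Both kinds of energy are computed on one set of geometries, optimised at B3LYP-D3(BJ)/def2-SVP, with the harmonic frequencies from there; which barrier is the lower is said only for gaps over 1.0 kcal/mol; the two barriers have the same kind of zero: the reactant at its lowest located minimum; the level and the medium stay the same throughout: B3LYP-D3(BJ)/def2-SVP, in the gas phase; the zero-point-corrected energy is the electronic energy plus the zero-point energy of the harmonic vibrations. In electronic energy the calculation gives 22.6 kcal/mol for the hydrogen member and 25.2 kcal/mol for the difluoromethyl member, a gap of 2.6 kcal/mol with the hydrogen member as the lower. The hydrogen member comes to a barrier of 21.3 kcal/mol in the zero-point-corrected energy, the difluoromethyl member to one of 23.7 kcal/mol; the gap is 2.4 kcal/mol, and the lower barrier is the hydrogen member's. With the change of the kind of energy the hydrogen member's barrier moves by -1.3 kcal/mol and the difluoromethyl member's by -1.5 kcal/mol; the difluoromethyl member's barrier less the hydrogen member's makes a gap of +2.6 kcal/mol before the change and of +2.4 kcal/mol after, a move of 0.2 kcal/mol. For the 263 pairs counted in this class, which 242 reactions make up, a single barrier moves by a median of 1.3 kcal/mol, the gap of a pair by a median of 0.1 kcal/mol, signs left aside; eight of ten gaps stay within 0.2 kcal/mol; the order that is called in electronic energy, in 160 pairs, stands in the zero-point-corrected energy in 158, is turned round in none and is too close to call in 2; the count takes in this pair too. Turning to a further pair of the class, carry the gap over from electronic energy to the zero-point-corrected energy unchanged and allow 0.2 kcal/mol, which covers eight cases of ten; a single barrier is another matter: its median move, 1.3 kcal/mol, is at least twice the gap's, 0.1 kcal/mol; these numbers leave aside how near the harmonic treatment comes to the truth. This pair's gap moves by 0.2 kcal/mol, within the allowance of 0.2 kcal/mol; the hydrogen member has the lower barrier in electronic energy and in the zero-point-corrected energy alike: the order holds.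

How often such an estimate holds was counted on some computed cases of the class; for further cases it may hold less often.

Outside that comparison, on the same geometries, the more reliable ωB97M-V/def2-TZVP gives electronic barriers of 30.9 kcal/mol for the hydrogen member and 32.3 kcal/mol for the difluoromethyl member.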